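Notes for later. Start at the reactant end of the path, with every bond as drawn on the left of this reaction: `Cc1cc(-c2ccc([N+](=O)[O-])cc2)c[c:2]([N:6]=[N+:8]=[N-:1])[n:9]1>>Cc1cc(-c2ccc([N+](=O)[O-])cc2)c[c:2]2[n:6][n:8][n:1][n:9]12`. The step drawn here, read from left to right, is an azide-tetrazole ring closure.

Left side, `Cc1cc(-c2ccc([N+](=O)[O-])cc2)c[c:2]([N:6]=[N+:8]=[N-:1])[n:9]1`: a six-membered ring with one ring nitrogen, N9. C2 stands next to N9 and carries the azide group. On the other side of N9 is the ring carbon with the methyl group, and the ring carbon opposite N9 carries a para-nitrophenyl group. The two remaining ring carbons each carry a hydrogen. The azide chain runs from C2 through N6 and N8 to N1: N6 is the atom bonded to C2, N8 is the central atom, and N1 is the free end. As drawn, N8 has the formal plus charge and N1 the formal minus charge. N9 and N1 are unbonded on this side.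

Right side, `Cc1cc(-c2ccc([N+](=O)[O-])cc2)c[c:2]2[n:6][n:8][n:1][n:9]12`: N1 is bonded to N9, so a five-membered ring closes, made of C2, N6, N8, N1 and N9. It shares C2 and N9 with the six-membered ring. The formal charges of the azide chain are gone from the drawing, and the methyl and para-nitrophenyl groups stay on their ring carbons. N9-N1 forms, and it is the one new bond as drawn. Nothing breaks as drawn. Beside it, C2-N6 and N8-N1 are the bonds to watch.

The charges are IAO charges and the bond orders are of Wiberg's kind, in the IAO basis. What follows is electronic energy at B3LYP-D3(BJ)/def2-SVP in the gas phase, with each barrier counted from the minimum at the reactant end of the path, wherever nothing else is named.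

The atoms to look at are N9 and N1. Once 2% of the stretch of the path in which the bonds change lies behind, the electronic energy at B3LYP-D3(BJ)/def2-SVP in the gas phase has come to 14.1 kcal/mol above the minimum at the reactant end of the path; N9-N1 measures 2.44 Å (bond order 0.09).

Where does the transition state lie? The transition state lies at 47% of the stretch of the path in which the bonds change.

What do N9 and N1 look like at that saddle point? Once 47% of the stretch of the path in which the bonds change lies behind, the electronic energy at B3LYP-D3(BJ)/def2-SVP in the gas phase has come to 20.0 kcal/mol above the minimum at the reactant end of the path; N9-N1 measures 1.99 Å (bond order 0.44).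

How high does it stand? The calculation gives a 20.0 kcal/mol barrier at B3LYP-D3(BJ)/def2-SVP in the gas phase, in electronic energy, above the minimum at the reactant end of the path. Beside it comes a 19.8 kcal/mol barrier at ωB97M-V/def2-TZVP//B3LYP-D3(BJ)/def2-SVP in the gas phase, in electronic energy, above the minimum at the reactant end of the path.

How far has the bond change come there? Judged by how far the bond change has come at the transition state, 36% (under 40% early, over 60% late), the transition state is early; the per cent of the stretch says where it lies on the way, which is another measure. The path runs in one stage.

Where on the stretch has N9-N1 come to the midpoint of its change? N9-N1 has made half of its change by 60% of the stretch of the path in which the bonds change.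

On the far side of the saddle point, the bond to look at is still N9-N1. Once 98% of the stretch of the path in which the bonds change lies behind, the electronic energy at B3LYP-D3(BJ)/def2-SVP in the gas phase has come to 4.8 kcal/mol above the minimum at the reactant end of the path; N9-N1 measures 1.43 Å (bond order 1.10). The path goes on beyond the point at 98% of that stretch: the energy there is still 4.9 kcal/mol above the minimum at the product end of the path. The step comes out with a reaction energy of -0.1 kcal/mol at B3LYP-D3(BJ)/def2-SVP in the gas phase, in electronic energy, between the minima at the two ends of the path.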